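What does it mean to say that the barrier for this loss of carbon dioxide is a certain number, when one saddle point can be quoted as several?

Start with the drawing of `O=[C:3]1[CH2:6][CH:1]=[C:9](Oc2ccccc2)[CH2:2][O:5]1`. It is a six-membered ring. C3 carries the carbonyl oxygen and is joined to the ring oxygen O5 and to the methylene carbon C6. O5 is joined to another methylene carbon, C2. The remaining ring atoms, C1 and C9, share a double bond, and the phenoxy group sits on C9.

Now look at the products, `O=[C:3]=[O:5]` and `[CH2:6]=[CH:1][C:9](=[CH2:2])Oc1ccccc1`. C2-O5 and C6-C3 break. O5-C3 rises to a double bond, C6-C1 and C9-C2 each rise to a double bond, and C1-C9 drops to a single bond.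

The step drawn here, read from left to right, is a retro-hetero-Diels-Alder loss of carbon dioxide from a 3,6-dihydro-2-pyranone to a diene.

From these structures the forecaster pictured a concerted event in which C2-O5 and C6-C3 would break together. It expected the very stable departing carbon dioxide to make the barrier lower than an all-carbon fragment would. The forecaster reasoned that the ether oxygen on C9 should help slightly by donating electron density as C2-O5 stretches, which is probably mistaken, since that oxygen sits on the middle carbon of the allyl unit and cannot donate by resonance to a positive charge at C2. The forecaster argued that the gain from forming carbon dioxide would roughly cancel the loss of the two ring bonds. It concluded that diene conjugation should tip the balance slightly toward a release of energy.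

Any number needs its convention, and here barriers are counted from the reactant at its lowest located minimum; unless something else is named they are given in electronic energy, in the gas phase, at ωB97M-V/def2-TZVP//B3LYP-D3(BJ)/def2-SVP. For the saddle point of this step, the calculation finds a barrier in electronic energy above the reactant at its lowest located minimum at ωB97M-V/def2-TZVP//B3LYP-D3(BJ)/def2-SVP in the gas phase that comes to 49.0 kcal/mol. On the climb itself, the blind forecast of 42.0 kcal/mol for the barrier in electronic energy above the reactant at its lowest located minimum at ωB97M-V/def2-TZVP//B3LYP-D3(BJ)/def2-SVP in the gas phase came out 7.0 kcal/mol too low.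

The overall balance of the step is a reaction energy in electronic energy between the separate, relaxed molecules of the two sides at ωB97M-V/def2-TZVP//B3LYP-D3(BJ)/def2-SVP in the gas phase that comes to 0.1 kcal/mol. The blind forecast of -4.0 kcal/mol for the reaction energy in electronic energy between the separate, relaxed molecules of the two sides at ωB97M-V/def2-TZVP//B3LYP-D3(BJ)/def2-SVP in the gas phase came out 4.1 kcal/mol too low.

Now to your question, beginning with the starting point of the count. The minimum at the reactant end of the path is a starting point of its own. The same saddle point then carries a barrier in electronic energy above the minimum at the reactant end of the path at ωB97M-V/def2-TZVP//B3LYP-D3(BJ)/def2-SVP in the gas phase that comes to 48.4 kcal/mol.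

Next comes the level of theory. Keeping the structures of the saddle point and of the minima on both sides as B3LYP-D3(BJ)/def2-SVP gave them, the barrier in electronic energy above the reactant at its lowest located minimum in the gas phase is 43.0 kcal/mol at B3LYP-D3(BJ)/def2-SVP, 42.1 kcal/mol at B3LYP/6-31G(d), 51.8 kcal/mol at M06-2X/6-31G(d), 45.8 kcal/mol at PBE0-D3(BJ)/def2-TZVP and 49.0 kcal/mol at ωB97M-V/def2-TZVP. Each of these can be set beside the level that produced the geometries. Taking them in turn, set against B3LYP-D3(BJ)/def2-SVP, B3LYP/6-31G(d)//B3LYP-D3(BJ)/def2-SVP moves the barrier, counted from the reactant at its lowest located minimum, by 0.9 kcal/mol, which counts as about the same, both in electronic energy in the gas phase. For the second comparison, set against B3LYP-D3(BJ)/def2-SVP, M06-2X/6-31G(d)//B3LYP-D3(BJ)/def2-SVP raises the barrier, counted from the reactant at its lowest located minimum, by 8.8 kcal/mol, both in electronic energy in the gas phase. And for the third, set against B3LYP-D3(BJ)/def2-SVP, PBE0-D3(BJ)/def2-TZVP//B3LYP-D3(BJ)/def2-SVP raises the barrier, counted from the reactant at its lowest located minimum, by 2.8 kcal/mol, both in electronic energy in the gas phase.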